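Drawn as `C1CCC([C:8]([CH2:9][O:7][CH:4]=[CH2:3])=[CH2:1])C1`, the reactant carries its one ring, a cyclopentyl group, on C8. C8 is doubly bonded to the methylene end C1 and singly bonded to the methylene C9. C9 is joined to O7, and O7 is joined to C4, which bears the terminal methylene C3 through a double bond. Neither C1 nor C3 carries any group. Read as a whole, C1, C8, C9, O7, C4 and C3 form a chain with the two methylene ends at its termini.

The product is `C=C(CCC=O)C1CCCC1`, and the whole change is written `C1CCC([C:8]([CH2:9][O:7][CH:4]=[CH2:3])=[CH2:1])C1>>C1CCC([C:8](=[CH2:9])[CH2:1][CH2:3][CH:4]=[O:7])C1`. The C3-C1 bond forms and the O7-C9 bond breaks. C4-O7 rises to a double bond, C9-C8 rises to a double bond, C3-C4 drops to a single bond and C8-C1 drops to a single bond. The same bonds change on both paths, and at each transition state the reacting atoms form a ring of six atoms. The two paths go by the names of that ring's shape, chair and boat.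

From the structures alone, the forecaster expected that the chair path would have the lower barrier. It reasoned that the chair would keep the two partial double bonds staggered. The boat would suffer eclipsing and would set its two pi systems face to face. The forecaster thought that the cyclopentyl group on C8 would point outward from the ring in both shapes and would bias the preference only weakly. The forecaster reasoned that no group at the ends of the array would count against the chair. The gap should have the usual size for a minimally substituted case and might be somewhat enlarged by the group on C8.

What follows is electronic energy at ωB97M-V/def2-TZVP on geometries from B3LYP-D3(BJ)/def2-SVP in the gas phase wherever nothing else is named, with each barrier counted from the reactant at its lowest located minimum. As for the two barriers, the blind forecast that the chair path would have the lower barrier holds: the barrier in electronic energy above the reactant at its lowest located minimum at ωB97M-V/def2-TZVP//B3LYP-D3(BJ)/def2-SVP in the gas phase on the chair path, 34.1 kcal/mol, is lower than that on the boat path, 38.7 kcal/mol. The blind forecast of 5.0 kcal/mol for the gap by which the chair path would lie below the other, both barriers taken in electronic energy above the reactant at its lowest located minimum at ωB97M-V/def2-TZVP//B3LYP-D3(BJ)/def2-SVP in the gas phase, came out 0.4 kcal/mol too large, which counts as a hit. The barrier in electronic energy above the reactant at its lowest located minimum at ωB97M-V/def2-TZVP//B3LYP-D3(BJ)/def2-SVP in the gas phase of the boat path lies 4.6 kcal/mol above that of the chair path, and the chair path is favoured over the boat path, of the paths computed. Beside these stands a second pair of barriers, and the barrier in electronic energy above the reactant at its lowest located minimum at B3LYP-D3(BJ)/def2-SVP in the gas phase on the chair path, 28.2 kcal/mol, is lower than that on the boat path, 32.1 kcal/mol.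

Reactant and product are common to the two paths. The reaction energy in electronic energy between the separate, relaxed molecules of the two sides at ωB97M-V/def2-TZVP//B3LYP-D3(BJ)/def2-SVP in the gas phase on the chair path, -16.5 kcal/mol, and that on the boat path, -16.5 kcal/mol, are about the same.

The remaining question concerns the transition states themselves. By bond order is meant the Wiberg bond order in the IAO basis, by charge the IAO charge, at B3LYP-D3(BJ)/def2-SVP. The optimised chair structure has C3-C1 at 2.36 Å and O7-C9 at 1.94 Å at the chair transition state. The boat structure has C3-C1 at 2.42 Å and O7-C9 at 2.00 Å at the boat transition state. At the chair transition state, O7-C9 is further along than C3-C1, and at the boat transition state, O7-C9 is further along than C3-C1. The transition state is central in both paths. The two paths are about the same in the charge on C3, the charge on O7, the charge on C9 and the charge on C1, all at the transition state.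

Does the C3-C1 distance at the transition state go along with the barrier here?

In this pair the lower barrier in electronic energy above the reactant at its lowest located minimum at ωB97M-V/def2-TZVP//B3LYP-D3(BJ)/def2-SVP in the gas phase goes with the shorter C3-C1 distance at the transition state.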